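What does it cost a radical carbon on a ring to bond to the double bond of its own side chain? The step as drawn: `[nH]1c(nc2ccccc21)-n1c([c:1]c(CC(=O)OC)n1)OC[CH:8]=[CH2:7]>>[C@H:8]1([CH2:7])COc2n(-c3nc4ccccc4[nH]3)nc(CC(OC)=O)[c:1]21`. As drawn, the step is a five-membered ring closure by an aryl radical on an allyl group.

Start with the structures. C1 is the ring carbon that carries the unpaired electron and no hydrogen. One neighbour of C1 bears the oxygen of the allyl ether, and the other neighbour bears the methylene of the methyl ester chain. A benzimidazole unit sits on the ring nitrogen beside the oxygen-bearing carbon. One bond forms, C8-C1, and none breaks. C7-C8 drops to a single bond, and C7 in the product is a methylene carbon with the unpaired electron.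

Two things have to be known about the geometry. How far apart are C8 and C1 at the saddle, and what length does C7-C8 have there? The double bond has a C7-C8 length of 1.32 Å at the path's start. The saddle point shows a C8-C1 length of 2.25 Å at the transition state, beside C7-C8 at 1.35 Å in the transition structure. The closed ring carries a C8-C1 separation of 1.51 Å at the path's product end, with a C7-C8 length of 1.48 Å at the product end of the path next to it.

That leaves the energies. For these, counting starts at the minimum on the reactant side, with gas-phase free energy (298 K, 1 atm, low modes treated after Grimme). OrbMol v2 (a neural network potential) produced both geometries and energies. How high is the climb to that saddle point? The computation finds a barrier that comes to 4.0 kcal/mol. And where does the step come out? The two sides differ by a -30.1 kcal/mol reaction energy from start to end of the path. The path began from a single initial conformer. The potential stands in for ωB97M-V with def2-TZVPD.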